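A: Begin with what the forecaster could see. It had the drawn structures, the list of bonds that change, the level and the medium. It had no energy, no length and no bond order from any calculation.

B: Then let us read the same drawing. The reactant is `C[NH:5][O:4][C:8](C)(C)[CH:9]=O`. What has to happen to it?

A: H5 sits on N5, and N5 is bonded to O4, which is bonded to C8. C8 carries two methyl groups and the aldehyde carbon C9. In the step N5-H5 breaks, C9-H5 forms and C8-C9 breaks. C9 leaves with H5 as `C=O`. What stays is `C/[N:5]=[O+:4]/[C-:8](C)C`, drawn with a positive formal charge on O4 and a negative one on C8.

B: What did the forecaster make of that product?

A: The forecaster reasoned that a fragment with separated charges would lie high above the reactant. It thought that two methyl groups should do nothing good for a negative carbon. The forecaster judged that the hydrogen shift had no good driving force, and it expected a high barrier on that ground.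

B: And the look of the saddle point?

A: The forecaster argued that a transition state below such a product should look like that product. It expected the carbon-carbon bond to be largely broken and the bond from nitrogen to hydrogen to be well stretched. It expected a late position on the path.

B: Then the geometry comes next. Where does C8-C9 start?

A: The optimised reactant has a C8-C9 distance of 1.53 Å at the reactant end of the path. The saddle point shows a C8-C9 distance of 2.09 Å at the transition state. On this length, the forecast of 2.15 Å for C8-C9 came out 0.06 Å too long, which counts as a hit.

B: And the hydrogen, on the nitrogen side?

A: It starts with an N5-H5 distance of 1.02 Å at the reactant end of the path. At the top the calculation finds an N5-H5 distance of 1.56 Å at the transition state. The forecast of 1.45 Å for N5-H5 came out 0.11 Å too short, which counts as a hit.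

B: How close is H5 to its new partner at that point?

A: The same structure has a C9-H5 distance of 1.23 Å, to be set beside a C9-H5 distance of 1.12 Å at the product end of the path.

B: Lengths are one measure. What do the bond orders say, and of what kind are they?

A: A word on definitions: the charges are IAO charges and the bond orders are of Wiberg's kind, in the IAO basis, at B3LYP-D3(BJ)/def2-SVP. With these, N5-H5 has made 73% of its change in bond order at the transition state, and C9-H5 has made 72% of its change in bond order. For the carbon-carbon bond, C8-C9 has made 62% of its change in bond order.

B: Is the hydrogen handed over in one motion?

A: Yes: along the path N5-H5 and C9-H5 change together, and the path runs in one stage.

B: Give me one figure for all three bonds.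

A: On average the three forming and breaking bonds stand at 69% of their change in bond order at the transition state. As to the position of the saddle point, the blind forecast that the transition state would be late holds: this is a late transition state.

B: Now the energies. Which convention applies?

A: For everything that comes now, the level is ωB97M-V/def2-TZVP//B3LYP-D3(BJ)/def2-SVP in the gas phase and the energies are given in electronic energy, unless something else is named; a barrier is counted from the minimum at the reactant end of the path.

B: How does the product end stand against the reactant end?

A: The two ends of the path are separated by a reaction energy of 58.2 kcal/mol in electronic energy between the minima at the two ends of the path at ωB97M-V/def2-TZVP//B3LYP-D3(BJ)/def2-SVP in the gas phase.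

B: And the height of the saddle point?

A: The step has a barrier in electronic energy above the minimum at the reactant end of the path at ωB97M-V/def2-TZVP//B3LYP-D3(BJ)/def2-SVP in the gas phase that comes to 73.3 kcal/mol. Regarding that height, the blind forecast of 48.0 kcal/mol for the barrier in electronic energy above the minimum at the reactant end of the path at ωB97M-V/def2-TZVP//B3LYP-D3(BJ)/def2-SVP in the gas phase came out 25.3 kcal/mol too low.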